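Student: How high is the barrier when `CC(C)(O)CC(N)=O` splits into `C=C(C)C` and `NC(=O)O`, and what does the saddle point look like?

Tutor: Let us begin where a forecaster began who saw only the drawn structures. The forecaster pictured a closed arrangement of four reacting atoms with no catalyst and no moving proton. It reasoned that the hydroxyl oxygen would be handed to the amide carbon in a polar fashion. The forecaster thought that the amino group should make the amide carbon a poorer acceptor for the oxygen, which should make the step harder. It reasoned that the two methyl groups would steady positive charge on the tertiary carbon, which should make the step easier. The forecaster weighed these two effects and guessed its barrier from what it held to be usual for uncatalysed group transfers of this kind.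

On the look of the saddle point, the forecaster reasoned that the bonds given up and the bonds won would roughly balance in energy. It therefore expected a central transition state. The breaking carbon-carbon bond was expected to be strongly stretched there, and the forming carbon-oxygen bond was expected to be still long.

Now read the labelled reaction for yourself: `C[C:6](C)([OH:5])[CH2:4][C:9](N)=O>>C[C:6](C)=[CH2:4].N[C:9](=O)[OH:5]`. Between reactant and products, C9-O5 forms, C4-C9 breaks and C6-O5 breaks. The atoms C6, C4, C9 and O5 make up the ring of four at the saddle point.

Take the geometry next. The calculation gives lengths of 1.64 Å for C9-O5 and 1.76 Å for C4-C9 and 2.13 Å for C6-O5 at the transition state. To judge what those distances mean for the bonding we need a convention: bond orders are Wiberg bond orders in the IAO basis and charges are IAO charges, at B3LYP-D3(BJ)/def2-SVP on the data set's geometries. With that in hand, the calculation finds a bond order of 0.62 for C9-O5 at the transition state and a bond order of 0.61 for C4-C9. The third bond can be set beside the second: the bond order of C6-O5 at the transition state, 0.25, is smaller than that of C4-C9, 0.61. The calculation also gives a bond order of 1.24 for C6-C4 at the transition state. On how far each has come: C9-O5 has made 59% of its change in bond order, and C4-C9 has made 36% of its change in bond order. For the remaining bond, C6-O5 has made 74% of its change in bond order. As an overall measure, on average the three forming and breaking bonds stand at 56% of their change in bond order. The charges found by the calculation are C6 with a charge of 0.27 e and C4 with a charge of -0.34 e.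

Now your question about height. A word on conventions: barriers are counted from the reactant as the data set optimised it on its own; unless something else is named they are given in electronic energy, in the gas phase, at B3LYP-D3/TZVP. The energies are the RGD1 data set's own, at B3LYP-D3/TZVP; the set assigned the saddle point to this reaction with a trained classifier and reports no path followed from it at a DFT level; bond orders and charges are ours, at B3LYP-D3(BJ)/def2-SVP on the data set's geometries. For the forward step the calculation gives a 67.4 kcal/mol barrier in electronic energy at B3LYP-D3/TZVP in the gas phase (above the reactant as the data set optimised it on its own). Between the two sides it gives a reaction energy of 19.3 kcal/mol in electronic energy at B3LYP-D3/TZVP in the gas phase (between the molecules of the two sides, each as the data set optimised it on its own). At this level the calculation thus puts the separate products further uphill than the rough balance that was forecast. For the way back it gives a reverse barrier of 48.1 kcal/mol in electronic energy at B3LYP-D3/TZVP in the gas phase (above the separate products, each as the data set optimised it on its own).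

That leaves the guesses, one at a time. On the height: the blind forecast of 52.0 kcal/mol for the barrier in electronic energy at B3LYP-D3/TZVP in the gas phase (above the reactant as the data set optimised it on its own) came out 15.4 kcal/mol too low. On the character of the saddle point: the blind forecast that the transition state would be central holds: this is a central transition state. On the new bond to oxygen: the blind forecast of 1.95 Å for C9-O5 at the transition state came out 0.31 Å too long. On the carbon-carbon bond that is given up: the forecast of 2.15 Å for C4-C9 came out 0.39 Å too long.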